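The question is which bonds change in `N#C[c:9]1[cH:7][cH:4]o[cH:1]1.C[C:6]([N+](=O)[O-])=[CH2:3]>>C[C@@:6]1([N+](=O)[O-])[C@H:1]2O[C@H:4]([CH:7]=[C:9]2C#N)[CH2:3]1`, between which labelled atoms, and what the barrier of this step says for a next step of its class.

The cyano group of `N#C[c:9]1[cH:7][cH:4]o[cH:1]1` sits on C9, the ring carbon next to C1, and C1 and C4 are the two furan carbons that flank the ring oxygen. C1 and C4 each bear one hydrogen, as does C7, which stands between C4 and C9. In `[CH2:3]=[C:6](C)[N+](=O)[O-]` the nitro group and a methyl group both sit on C6, and C3, at the other end of the double bond, is a methylene end. As drawn, from left to right, this step is a Diels-Alder reaction.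

The furan supplies the four carbons C1, C9, C7 and C4, and the alkene supplies C6 and C3. Two bonds form. C4-C3 joins the furan carbon next to C7 to the methylene end. C1-C6 joins the furan carbon next to the cyano-bearing C9 to the carbon that carries the nitro and methyl groups. C3-C6 drops to a single bond. In the furan ring, C4-C7 drops to a single bond, C9-C1 drops to a single bond, and C7-C9 rises to a double bond. No bond breaks, and the ring oxygen keeps its bonds to C1 and C4. At the saddle point the reacting atoms form a ring of six atoms, and its shape is endo.

The product `C[C@:6]1([N+](=O)[O-])[CH2:3][C@H:4]2[CH:7]=[C:9](C#N)[C@@H:1]1O2` is a bicycle in which the oxygen bridges C1 and C4, each now a saturated carbon with one hydrogen; C6 is a quaternary carbon bearing the nitro and methyl groups, C3 is a ring methylene, and the cyano group stays on C9, now an alkene carbon.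

Both barriers are electronic energies in the gas phase, counted from the separated molecules, on geometries from B3LYP-D3(BJ)/def2-SVP. +4.8 kcal/mol: by so much this step's barrier moves from B3LYP-D3(BJ)/def2-SVP, 15.9 kcal/mol, to B3LYP-D3(BJ)/def2-TZVP, 20.7 kcal/mol. In its class, 3,831 steps computed alike, the same change comes to +4.1 kcal/mol in the median and to between +3.3 kcal/mol and +5.1 kcal/mol in eight of ten: this step lies inside that span. What to allow for on a next step of this class computed alike: 1.0 kcal/mol around the barrier at B3LYP-D3(BJ)/def2-SVP with the class's median added, as in eight of ten or more of these steps. For this step the sum is 20.0 kcal/mol and the barrier at B3LYP-D3(BJ)/def2-TZVP 20.7 kcal/mol: 0.7 kcal/mol apart, within the allowance.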